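`CC(C)/[CH:6]=[S+:5]/[O-:9].C/[CH:7]=[CH:3]\C(F)(F)F>>CC(C)[C@H:6]1[S:5][O:9][C@@H:7](C)[C@H:3]1C(F)(F)F`

`CC(C)/[CH:6]=[S+:5]/[O-:9].C/[CH:7]=[CH:3]\c1ccco1>>CC(C)[C@H:6]1[S:5][O:9][C@@H:7](C)[C@H:3]1c1ccco1`

The two reactions drawn here belong to one class: read from left to right, each is a 1,3-dipolar cycloaddition of a sulfine (a thiocarbonyl oxide) to an alkene.

One group is all that changes between the two drawings: the trifluoromethyl member has a carbon with three fluorines on C3, and the 2-furyl member has a furan ring on C3, joined through the ring carbon next to the ring oxygen. The rest is the same in both. The sulfine carries an isopropyl group and a hydrogen on C6; C6 is double-bonded to S5, which bears the formal positive charge, and S5 holds O9, which bears the formal negative charge. The alkene has its double bond between C3 and C7, with a methyl group on C7 and a hydrogen on each of those two carbons. In both reactions C6-C3 forms and O9-C7 forms, and no link between two atoms is cut outright. C6-S5 drops to a single bond, and C3-C7 drops to a single bond. The changed group sits directly on C3, one end of the new C6-C3 bond, and its own bonds stay as drawn. The products are neutral rings of five atoms, in the order C6, S5, O9, C7, C3, and each substituent stays on its carbon.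

For either member a barrier is the height above the separated molecules; all barriers here are electronic energies in the gas phase; gaps of 1.0 kcal/mol or less are left uncalled; the energies at both levels rest on the geometries optimised at B3LYP-D3(BJ)/def2-SVP. At B3LYP/def2-SVP one finds a barrier of 15.1 kcal/mol for the trifluoromethyl member and of 19.6 kcal/mol for the 2-furyl member, a gap of 4.5 kcal/mol with the trifluoromethyl member as the lower. For the trifluoromethyl member the barrier at B3LYP-D3(BJ)/def2-SVP is 4.7 kcal/mol, for the 2-furyl member it is 6.9 kcal/mol: the trifluoromethyl member has the lower barrier, by 2.2 kcal/mol. With the change of level the trifluoromethyl member's barrier moves by -10.4 kcal/mol and the 2-furyl member's by -12.7 kcal/mol; with its sign, as the 2-furyl member's barrier less the trifluoromethyl member's, the gap reads +4.5 kcal/mol and then +2.2 kcal/mol: a move of 2.3 kcal/mol. For the 436 pairs counted in this class, which 356 reactions make up, by size, the median move is 10.2 kcal/mol for a barrier and 0.6 kcal/mol for a gap, and eight gaps of ten move by 1.1 kcal/mol or less; 280 of the pairs have a gap that is called at B3LYP/def2-SVP: at B3LYP-D3(BJ)/def2-SVP the order is kept in 250 of these, turned round in none and too close to call in 30; this pair is among those counted. When a further pair of the class is taken up, the gap at B3LYP/def2-SVP stands for the gap at B3LYP-D3(BJ)/def2-SVP, give or take 1.1 kcal/mol in eight cases of ten; against a gap's 0.6 kcal/mol, a barrier's own median move is 10.2 kcal/mol: twice as much or more; these numbers are on the change of level alone, not on how true either level is. The gap of this pair moves by 2.3 kcal/mol, which lies beyond the 1.1 kcal/mol that covers eight cases of ten; and the order stands: the lower barrier is the trifluoromethyl member's at B3LYP/def2-SVP and at B3LYP-D3(BJ)/def2-SVP.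

How often such an estimate holds was counted on some computed cases of the class; for further cases it may hold less often.

A basis as small as def2-SVP describes oxidised sulfur poorly. B3LYP-D3(BJ)/def2-SVP puts the barriers too low: on the same geometries ωB97M-V/def2-TZVP gives 17.7 kcal/mol for the trifluoromethyl member and 18.2 kcal/mol for the 2-furyl member. By those values the two barriers are too close to rank.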